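Question: in the step `C[C@H:2]1[CH:4]=[C:8](c2ccco2)[CH2:1][C:9](=O)[O:7]1>>C/[CH:2]=[CH:4]/[C:8](c1ccco1)=[CH2:1].O=[C:9]=[O:7]`, what is each molecule, and which bonds between the labelled atoms are gone or new on the product side?

A methyl group and one hydrogen sit on C2, which is bonded to the ring oxygen O7, and a furan ring sits on C8, attached through the furan carbon next to its oxygen. C9 is the carbonyl carbon of the ring, and the methylene carbon C1 is bonded to it. C4 bears one hydrogen and is joined to C8 by a double bond.

As drawn, from left to right, this step is a retro-hetero-Diels-Alder loss of carbon dioxide from a 3,6-dihydro-2-pyranone to a diene.

The left side is one molecule, `C[C@H:2]1[CH:4]=[C:8](c2ccco2)[CH2:1][C:9](=O)[O:7]1`, with a six-membered ring that holds one oxygen atom. The right side is two molecules. One is the diene `[CH2:1]=[C:8](/[CH:4]=[CH:2]/C)c1ccco1`, with its chain running through C1, C8, C4 and C2 to the methyl group, and the furan ring on C8. The other is carbon dioxide, `O=[C:9]=[O:7]`, built from C9, O7 and the carbonyl oxygen of the reactant.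

Two bonds break: C1-C9 and C2-O7. C1-C8 rises to a double bond. C4-C2 rises to a double bond, drawn trans. C8-C4 drops to a single bond. O7-C9 rises to a double bond. C2, a stereocentre as drawn on the left, is a carbon of a double bond on the right.

The level is B3LYP-D3(BJ)/def2-SVP in the gas phase, for geometries and harmonic frequencies too; the two reaction energies told here are taken between the separate, relaxed molecules of the two sides, as the product side's energy less the reactant side's; the class is one in which one molecule becomes two. In electronic energy the reaction energy is 6.6 kcal/mol, with zero-point energy 3.0 kcal/mol: this step's correction comes to -3.6 kcal/mol. The correction is a change in zero-point energy, the energy that every vibration keeps even at absolute zero: one molecule ends as two, so some vibrations have turned into free motion, and the product side holds less zero-point energy. Leaving the class aside and counting all 8,144 computed steps in which one molecule becomes two, none larger than 24 non-hydrogen atoms, the median of the corrections is -3.8 kcal/mol and four in five fall between -5.0 kcal/mol and -2.4 kcal/mol; for a step whose class is not counted, that gives: electronic reaction energy less 3.8 kcal/mol, margin 1.4 kcal/mol. Within the class, over 492 counted steps, the correction has its median at -3.6 kcal/mol; -3.9 kcal/mol to -3.3 kcal/mol holds four of five; this step lies inside that range. To estimate the reaction energy with zero-point energy of a further step of this class, take 3.6 kcal/mol off its electronic reaction energy and allow 0.3 kcal/mol, as far as that range reaches from the median; what the margin covers is the correction's spread, not the error of a reaction energy. The coarser rule, worked on this step, gives 2.8 kcal/mol where the calculation has 3.0 kcal/mol: 0.2 kcal/mol apart, inside the coarser rule's margin of 1.4 kcal/mol. The class's rule on this step: 6.6 kcal/mol less 3.6 kcal/mol gives 3.0 kcal/mol, which is the computed value to the tenth; here the class's rule comes nearer.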